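`c1coc(-c2cc[c:3]([N:7]=[N+:2]=[N-:6])[n:4]c2)n1>>c1coc(-c2cc[c:3]3[n:7][n:2][n:6][n:4]3c2)n1`

`CC(C)Cc1cc[c:3]([N:7]=[N+:2]=[N-:6])[n:4]c1>>CC(C)Cc1cc[c:3]2[n:7][n:2][n:6][n:4]2c1`

Taken from left to right as drawn, each of the two reactions is an azide-tetrazole ring closure.

The single change between the two structures is one group: the oxazol-2-yl member bears an oxazol-2-yl group where the isobutyl member bears an isobutyl group. On the left-hand side of each reaction stands a pyridine ring with an azide group, the chain N7, N2, N6, attached through N7 to the ring carbon C3. The ring nitrogen N4 is bonded to C3; N2 carries a formal positive charge and the chain end N6 a formal negative one. On the right-hand side stands a fused bicycle, in which a five-membered ring of one carbon and four nitrogens shares an edge with the six-membered ring. The new bond is N4-N6, which closes that ring between the ring nitrogen and the chain end. No bond of the left-hand side is gone, and the right-hand side carries no formal charges. In both members and on both sides, the changed group stands on the ring carbon three ring bonds from C3 and two from N4. It is on neither of these atoms and next to neither, with an unlabelled ring carbon between it and N4.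

Lower means more negative or less positive, and a lower member is named only where the two differ by more than 1.0 kcal/mol; gas phase and electronic energy are common to the four reaction energies; the same structures, those optimised at B3LYP-D3(BJ)/def2-SVP, are used at both levels; both reaction energies are defined alike: the difference between the reactant and the product, each at its lowest located minimum, with the left-hand side subtracted.

Taken at B3LYP-D3(BJ)/def2-SVP, the reaction energy is 2.1 kcal/mol in the oxazol-2-yl member's case and 0.7 kcal/mol in the isobutyl member's; the isobutyl member's reaction energy is the lower of the two, by 1.4 kcal/mol.

The reaction energies at B3LYP-D3(BJ)/def2-TZVP are 2.2 kcal/mol (the oxazol-2-yl member) and 0.6 kcal/mol (the isobutyl member); the difference comes to 1.6 kcal/mol, and the lower value belongs to the isobutyl member.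

The isobutyl member's reaction energy less the oxazol-2-yl member's equals the energy of an exchange on paper, in which the isobutyl member's reaction runs forwards and the oxazol-2-yl member's backwards.

On going from B3LYP-D3(BJ)/def2-SVP to B3LYP-D3(BJ)/def2-TZVP the reaction energy of the oxazol-2-yl member shifts by +0.1 kcal/mol, the one of the isobutyl member by -0.1 kcal/mol: the difference goes from -1.4 kcal/mol to -1.6 kcal/mol, a change of 0.2 kcal/mol.

The count for this class covers 447 pairs built from 391 reactions: 0.1 kcal/mol is the median size of a difference's change, 0.1 kcal/mol that of a reaction energy's shift; in eight pairs out of ten the change is 0.3 kcal/mol or less; ranking is possible at B3LYP-D3(BJ)/def2-SVP for 162 pairs: at B3LYP-D3(BJ)/def2-TZVP the ranking comes out the same in 153, opposite in none, too close to call in 9; this pair is one of the pairs counted for the class.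

Given a further pair from this class, no correction is applied: the difference at B3LYP-D3(BJ)/def2-SVP is taken over at B3LYP-D3(BJ)/def2-TZVP, and eight times out of ten that misses by 0.3 kcal/mol or less; the lower member stays the lower in 153 of 162 pairs that can be ranked; for a single reaction energy the median shift, 0.1 kcal/mol, is not above the 0.1 kcal/mol by which a difference changes; the accuracy of either level is not what these counts test.

This pair: a change of 0.2 kcal/mol in the difference, within the 0.3 kcal/mol that covers eight pairs in ten; at B3LYP-D3(BJ)/def2-SVP as at B3LYP-D3(BJ)/def2-TZVP, the lower reaction energy belongs to the isobutyl member.

How often such an estimate holds was counted on some computed cases of the class; for further cases it may hold less often.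

B3LYP-D3(BJ)/def2-TZVP puts the reaction energies too high: on the same geometries ωB97M-V/def2-TZVP gives -3.7 kcal/mol for the oxazol-2-yl member and -5.3 kcal/mol for the isobutyl member. In electronic energy each step is therefore downhill, not uphill.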